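Let's start at the reactant end of the path, with this anion in front of you: `C[C:9](=O)[O:1][N-:4][C:5](=[O:3])[C:2]1(c2ccoc2)CCC1`. Every bond here is as drawn, so read the structure slowly. N4 carries the negative charge and has two neighbours, O1 and C5. O1 is joined to the acetyl carbon C9. C5 is double-bonded to O3 and single-bonded to C2. The anion also holds a four-membered carbon ring and a furan ring. C2 is the ring carbon that bears C5, and you will find the furan ring on C2 as well.

Now put the two sides next to each other: `C[C:9](=O)[O:1][N-:4][C:5](=[O:3])[C:2]1(c2ccoc2)CCC1>>C[C:9](=O)[O-:1].c1cc([C:2]2([N:4]=[C:5]=[O:3])CCC2)co1`. The step drawn here, read from left to right, is a Lossen rearrangement of an O-acyl hydroxamate anion to an isocyanate and a carboxylate ion.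

What does the drawing ask of these atoms? Count the changes and you get one bond that forms and two that break. C2-N4 forms. C2-C5 breaks. N4-O1 breaks. C5 stays joined to O3 and to N4, and C5-N4 rises to a double bond. O1 leaves with C9 as `CC(=O)[O-]`, and the remaining atoms make up `O=C=NC1(c2ccoc2)CCC1`.

So much you can read without any calculation. From here on we walk along the computed path, and one convention covers what comes: the setting, unless another is named: electronic energy, B3LYP-D3(BJ)/ma-def2-SVP (with p functions on hydrogen), a conductor-like polarizable continuum model of water, with a barrier measured from the minimum at the reactant end of the path; the geometries were optimised in that medium too. By bond order is meant the Wiberg bond order in the IAO basis, by charge the IAO charge.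

Keep your eye on N4 and on the two bonds that C2 has to trade: at 25% of the stretch of the path in which the bonds change, the electronic energy at B3LYP-D3(BJ)/ma-def2-SVP (with p functions on hydrogen) in a conductor-like polarizable continuum model of water is 21.3 kcal/mol above the minimum at the reactant end of the path, with C2-N4 at 2.24 Å (bond order 0.12), C2-C5 at 1.67 Å (0.71), N4-O1 at 1.96 Å (0.49).

Where does the transition state lie? The transition state comes at 36% of the stretch of the path in which the bonds change. And how high is it? The calculation gives a barrier that comes to 24.2 kcal/mol above the minimum at the reactant end of the path, in electronic energy at B3LYP-D3(BJ)/ma-def2-SVP (with p functions on hydrogen) in a conductor-like polarizable continuum model of water. Beside it stands a barrier that comes to 29.5 kcal/mol above the minimum at the reactant end of the path, in electronic energy at ωB97M-V/def2-TZVP//B3LYP-D3(BJ)/ma-def2-SVP (with p functions on hydrogen) in a conductor-like polarizable continuum model of water.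

How far have the three bonds come at that saddle point? The three forming and breaking bonds have made 45% of their change in bond order at the transition state, on average: by that measure (under 40% early, over 60% late) it is central; where it lies on the way, in per cent of the stretch, is another measure.

Do they change together, or one after the other? Along the path C2-C5 changes before C2-N4, and along the path C2-N4 lags behind N4-O1. Bond by bond, N4-O1 is half changed at 27% of the stretch of the path in which the bonds change; C2-C5 is half changed at 39% of that stretch; C2-N4 is half changed at 59% of that stretch. The path has a single stage.

Now go back to C2 and N4, the pair that has the new bond between them, and look once more at O1 as well: at 99% of the stretch of the path in which the bonds change, the electronic energy at B3LYP-D3(BJ)/ma-def2-SVP (with p functions on hydrogen) in a conductor-like polarizable continuum model of water is 19.1 kcal/mol below the minimum at the reactant end of the path, with C2-N4 at 1.51 Å (bond order 0.86), C2-C5 at 2.17 Å (0.05), N4-O1 at 2.80 Å (0.01). At 99% of that stretch the path is not yet at its end: the energy there lies 17.2 kcal/mol above the minimum at the product end of the path. For the step as drawn, the calculation finds a -36.3 kcal/mol reaction energy between the minima at the two ends of the path, in electronic energy at B3LYP-D3(BJ)/ma-def2-SVP (with p functions on hydrogen) in a conductor-like polarizable continuum model of water.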